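`CC(=O)[N-:2]/[N+:4](C)=[N:3]/C.CC(=O)O[CH:1]=[CH2:6]>>CC(=O)O[C@H:1]1[N:2](C(C)=O)[N:4](C)[N:3](C)[CH2:6]1`

`C/[N:3]=[N+:4](\C)[N-:2]C(=O)C(F)(F)F.CC(=O)O[CH:1]=[CH2:6]>>CC(=O)O[C@H:1]1[N:2](C(=O)C(F)(F)F)[N:4](C)[N:3](C)[CH2:6]1`

As drawn, from left to right, either reaction is a 1,3-dipolar cycloaddition of an azimine to an alkene.

Single change between the two: the acyl group on N2. The acetyl member carries a methyl group on the carbonyl carbon of that acyl group, and the trifluoroacetyl member carries a trifluoromethyl group there. Everything else in the two drawings is shared.

Each dipole is a chain of three nitrogens: N2, N4, N3. N2 is the negative end and holds the acyl group. N4 is the middle atom, formally positive, with a methyl group. N3 is the other end, doubly bonded to N4, with its own methyl group. The alkene is the same molecule in both members: C1 carries an acetoxy group through its oxygen, and C6 is a methylene end.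

Two bonds form in both members: N3-C6 and N2-C1. N3-N4 drops to a single bond, and C6-C1 drops to a single bond.

Where the change sits: N2 is an atom that takes a new bond, and the acyl group hangs directly on it. The carbonyl carbon is next to that reacting atom. The carbon of the methyl or trifluoromethyl group lies one atom beyond the carbonyl carbon.

The products are saturated five-membered rings, running C1, N2, N4, N3, C6. N2 bears the acyl group, N4 and N3 a methyl group each, and C1 the acetoxy group.

The barriers are given in electronic energy, all of them at B3LYP-D3(BJ)/def2-SVP; two barriers that lie 1.0 kcal/mol or less apart count as too close to call; either member's barrier starts from the separated molecules; each structure is the one optimised in the gas phase, with the solvent model added by a single-point calculation.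

The barriers in the gas phase are 6.1 kcal/mol for the acetyl member and 6.1 kcal/mol for the trifluoroacetyl member, alike to the tenth and so too close to call.

For the acetyl member the barrier in a conductor-like polarizable continuum model of acetonitrile is 9.0 kcal/mol, for the trifluoroacetyl member it is 11.1 kcal/mol; the acetyl member's is the lower by 2.1 kcal/mol.

Between the gas phase and the conductor-like model of acetonitrile the two barriers move by +2.9 kcal/mol (the acetyl member) and +5.0 kcal/mol (the trifluoroacetyl member); the trifluoroacetyl member's barrier less the acetyl member's makes a gap of 0.0 kcal/mol before the change and of +2.1 kcal/mol after, a move of 2.1 kcal/mol.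

For the 133 pairs counted in this class, which 124 reactions make up, a barrier's move has a median size of 4.8 kcal/mol, a gap's move one of 1.0 kcal/mol, and eight of ten gaps move by no more than 1.9 kcal/mol; where the gap is called in the gas phase, in 78 pairs, the order holds in the conductor-like model of acetonitrile in 51, turns in 3 and is too close to call in 24; the class's count takes in this pair too.

If a further pair of this class is in question, take the gap in the gas phase as the estimate of the gap in the conductor-like model of acetonitrile, usually to within 1.9 kcal/mol; the barriers themselves move at least twice as far: 4.8 kcal/mol in the median against 1.0 kcal/mol; these numbers leave aside how near the continuum model comes to the truth.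

With 2.1 kcal/mol, the move of this pair's gap lies beyond the allowance of 1.9 kcal/mol; the order of the two is too close to call in the gas phase and called in the conductor-like model of acetonitrile, with the acetyl member the lower.

How often such an estimate holds was counted on some computed cases of the class; for further cases it may hold less often.

The gas-phase barriers are better taken from ωB97M-V/def2-TZVP, which on the same geometries gives 15.5 kcal/mol for the trifluoroacetyl member and 13.3 kcal/mol for the acetyl member. By those values the acetyl member has the lower barrier.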